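Notes to self on what "the barrier" means for this one step.

Bonds to make and break, reading `Fc1c(F)c(F)c([C@H:9]2[CH:7]=[CH:4][O:6]2)c(F)c1F>>Fc1c(F)c(F)c(/[CH:9]=[CH:7]/[CH:4]=[O:6])c(F)c1F` from left to right. O6-C9 breaks, O6-C4 rises to a double bond, C7-C9 rises to a double bond, and C4-C7 drops to a single bond. The structure on the left carries a four-membered ring holding one oxygen, and a pentafluorophenyl group is attached to the ring's saturated carbon. On the right, C9, C7, C4 and O6 make up an open chain ending in an aldehyde group, and the pentafluorophenyl group is still attached to C9.

As drawn, from left to right, this step is a four-electron ring opening of a 2H-oxete.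

So, the questions to keep straight. How high is the saddle point on this path? How far does its number move from one kind of energy to the next? From which minimum is it counted? And where does the step end up?

Convention for everything below: unless something else is named, an energy here is an electronic energy at ωB97M-V/def2-TZVP on geometries from B3LYP-D3(BJ)/def2-SVP in the gas phase, and a barrier is counted from the reactant at its lowest located minimum. The starting number is a 22.8 kcal/mol barrier in electronic energy above the reactant at its lowest located minimum at ωB97M-V/def2-TZVP//B3LYP-D3(BJ)/def2-SVP in the gas phase.

Now walk through the kinds of energy, one at a time. Zero-point energy enters with a 21.5 kcal/mol barrier in electronic energy with zero-point energy above the reactant at its lowest located minimum at ωB97M-V/def2-TZVP//B3LYP-D3(BJ)/def2-SVP in the gas phase. Enthalpy comes next, with a 21.5 kcal/mol barrier in enthalpy above the reactant at its lowest located minimum at ωB97M-V/def2-TZVP//B3LYP-D3(BJ)/def2-SVP in the gas phase. Harmonic free energy brings a 21.3 kcal/mol barrier in free energy (harmonic, 1 atm) above the reactant at its lowest located minimum at ωB97M-V/def2-TZVP//B3LYP-D3(BJ)/def2-SVP in the gas phase. Changing the standard state of that quantity gives a 21.3 kcal/mol barrier in free energy (harmonic, 1 M) above the reactant at its lowest located minimum at ωB97M-V/def2-TZVP//B3LYP-D3(BJ)/def2-SVP in the gas phase.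

Reminder for later: Grimme's treatment of low modes gives each vibration an entropy between that of a harmonic oscillator and that of a free rotor, closer to the rotor the softer the vibration, while zero-point energy and enthalpy stay harmonic.

Swapping that treatment in gives a 21.5 kcal/mol barrier in free energy (low modes after Grimme, 1 atm) above the reactant at its lowest located minimum at ωB97M-V/def2-TZVP//B3LYP-D3(BJ)/def2-SVP in the gas phase. Moving to the other standard state gives a 21.5 kcal/mol barrier in free energy (low modes after Grimme, 1 M) above the reactant at its lowest located minimum at ωB97M-V/def2-TZVP//B3LYP-D3(BJ)/def2-SVP in the gas phase. For the same pair of kinds at the geometry level, going from electronic energy to free energy (low modes after Grimme, 1 M) at B3LYP-D3(BJ)/def2-SVP in the gas phase lowers the barrier, counted from the reactant at its lowest located minimum, by 1.3 kcal/mol.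

Now the zero of the count. The drawn reactant is a single molecule. The minimum at the reactant end of the path is a starting point of its own, and the calculation has a 22.8 kcal/mol barrier in electronic energy above the minimum at the reactant end of the path at ωB97M-V/def2-TZVP//B3LYP-D3(BJ)/def2-SVP in the gas phase.

Last question: where does the step lead?

The step has a reaction energy of -27.2 kcal/mol in electronic energy between the minima at the two ends of the path at ωB97M-V/def2-TZVP//B3LYP-D3(BJ)/def2-SVP in the gas phase.

The step also has a reaction energy of -33.5 kcal/mol in electronic energy between the minima at the two ends of the path at B3LYP-D3(BJ)/def2-SVP in the gas phase.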